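In the reaction `COC(=O)c1ccc([C:5]#[N+:3][N-:1][C:2](C)=[O:6])cc1>>COC(=O)c1ccc(-[c:5]2[n:3][n:1][c:2](C)[o:6]2)cc1`, C5, the carbon at one end of the reacting chain, bears a benzene ring, and that ring carries a methyl ester group at the position para to C5. Near the other end of the chain stands C2, which bears a methyl group and is drawn with a double bond to O6. Between these two carbons lie N3 and N1. C5 is triply bonded to N3, which carries a formal positive charge, and N1, which carries a formal negative charge, is singly bonded to both N3 and C2. The reactant is an overall neutral molecule in which the reacting atoms form an open chain. In this step the chain closes on itself: C5-O6 forms and joins its two ends, and no bond breaks outright. In the same step C5-N3, drawn triple, drops to a double bond, C2-O6 drops to a single bond, and N1-C2 rises to a double bond, while the formal charges on N3 and N1 disappear. The product is a neutral molecule with one new ring, which has five atoms: two carbons, two nitrogens and one oxygen. In that ring C5 bears the benzene ring and C2 the methyl group, with O6 between them.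

This reaction's class has a card (a summary in numbers, counted over reactions of one class), which rests on 36 reactions of our own computing; each is, as drawn, a ring closure of an N-acyl nitrile imine to a 1,3,4-oxadiazole; these reactions all start from a nitrile imine with a carbon-bound group on the nitrile carbon and an acyl, methoxycarbonyl, dimethylcarbamoyl or (methylthio)carbonyl group on the end nitrogen. Electronic energies throughout, at ωB97M-V/def2-TZVP//B3LYP-D3(BJ)/def2-SVP in the gas phase; barriers are measured from the minimum at the reactant end of the path. The barriers on the card centre on a median of 5.1 kcal/mol and, for eight of ten, stay between 4.8 kcal/mol and 5.7 kcal/mol. As an estimate for a member left out, the median of the others has a mean absolute error of 0.4 kcal/mol; for 100% of the members it lies within two kcal/mol. This reaction's own estimate, made without it, is 5.1 kcal/mol. 4.4 kcal/mol is the barrier from this reaction's own calculation. This barrier lies under the lower end of the span in which eight of ten of the card's barriers lie. The estimate came out 0.7 kcal/mol too high, a miss larger than the card's mean error of 0.4 kcal/mol. At the saddle point, for C5-O6 the card's middle eight tenths run from 2.28 Å to 2.31 Å, the card's estimate is 2.30 Å, the calculated length 2.32 Å.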